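`C[N+:9](=[CH2:6])[N-:8]C(=O)C(F)(F)F.CC/[CH:3]=[CH:5]/C>>CC[C@@H:3]1[CH2:6][N:9](C)[N:8](C(=O)C(F)(F)F)[C@H:5]1C`

`C[N+:9](=[CH2:6])[N-:8]C(=O)C(F)(F)F.CO/[CH:3]=[CH:5]/C>>CO[C@H:3]1[CH2:6][N:9](C)[N:8](C(=O)C(F)(F)F)[C@@H:5]1C`

Each of the two reactions drawn here, read from left to right, is a 1,3-dipolar cycloaddition of an azomethine imine to an alkene.

Notes to self. Same in both: the azomethine imine, its three reacting atoms in a row as C6, N9, N8. C6 is a methylene end, double-bonded to N9. N9 carries a methyl group and the formal positive charge. N8 carries the formal negative charge and a trifluoroacetyl group. The partner is an alkene drawn trans, and in both members C5 of its C3-C5 double bond bears a methyl group and one hydrogen.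

Also the same in both: two bonds form, C6-C3 and N8-C5. No pair of bonded atoms comes apart: C6-N9 drops to a single bond, and C3-C5 drops to a single bond.

The one change sits on C3. In the ethyl member, C3 bears an ethyl group, attached through its methylene carbon. In the methoxy member, C3 bears a methoxy group, attached through its oxygen. Either way the varied group stands directly on a reacting atom, one that takes up a new bond, and C5 is its neighbour.

Each product is a neutral, saturated five-membered ring holding two neighbouring nitrogens. Its ring path runs C3, C6, N9, N8, C5 and back to C3. N9 keeps the methyl group, N8 the trifluoroacetyl group, and C5 its methyl group. C3 keeps the ethyl group in the ethyl member's product and the methoxy group in the methoxy member's product.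

Both kinds of energy are computed on one set of geometries, optimised at B3LYP-D3(BJ)/def2-SVP, with the harmonic frequencies from there; the two barriers have the same kind of zero: the separated molecules; at 1.0 kcal/mol or less a gap counts as too close to call; all barriers here come from one level, B3LYP-D3(BJ)/def2-SVP, in the gas phase; the free energies are for 298.15 K, each molecule taken as an ideal gas at 1 atm; at the saddle point the two molecules move as one: of two molecules' translation and rotation only one molecule's is left, and the free energy counts that loss where the electronic energy does not.

The ethyl member's barrier stands at 5.8 kcal/mol and the methoxy member's at 9.9 kcal/mol in electronic energy, a gap of 4.1 kcal/mol with the ethyl member as the lower.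

In free energy the barrier is 21.4 kcal/mol for the ethyl member and 24.9 kcal/mol for the methoxy member: the two lie 3.5 kcal/mol apart, and the ethyl member has the lower barrier.

Going from electronic energy to free energy, the barrier of the ethyl member moves by +15.6 kcal/mol, that of the methoxy member by +15.0 kcal/mol: the gap (the methoxy member's barrier less the ethyl member's) goes from +4.1 kcal/mol to +3.5 kcal/mol and so moves by 0.6 kcal/mol.

For the 94 pairs counted in this class, which 113 reactions make up, by size, the median move is 15.2 kcal/mol for a barrier and 0.5 kcal/mol for a gap, and eight gaps of ten move by 1.0 kcal/mol or less; the order that is called in electronic energy, in 63 pairs, stands in free energy in 57, is turned round in none and is too close to call in 6; this pair is one of those counted.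

Where a further pair of the class comes in, the gap in electronic energy stands for the gap in free energy, give or take 1.0 kcal/mol in eight cases of ten; the barriers themselves move at least twice as far: 15.2 kcal/mol in the median against 0.5 kcal/mol; what is counted is what the change of the kind of energy does to a pair's gap, not the error of the harmonic treatment.

This pair's gap moves by 0.6 kcal/mol, within the allowance of 1.0 kcal/mol; the pair's order holds: the ethyl member has the lower barrier in electronic energy and in free energy.

How often such an estimate holds was counted on some computed cases of the class; for further cases it may hold less often.

The members are compared by their endo transition states, and the exo ones are left out. Endo and exo go by the alkene's methyl group here, and not by the group that is varied. Outside that comparison, on the same geometries, the more reliable ωB97M-V/def2-TZVP gives electronic barriers of 12.6 kcal/mol for the ethyl member and 17.3 kcal/mol for the methoxy member.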